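The bonds to be made and broken are read from the reaction as drawn: `CC(C)(C)[C@H:7]1[CH:8]=[CH:1][CH2:4][C:5](=O)[O:2]1>>CC(C)(C)/[CH:7]=[CH:8]/[CH:1]=[CH2:4].O=[C:5]=[O:2]`. As drawn, from left to right, this step is a retro-hetero-Diels-Alder loss of carbon dioxide from a 3,6-dihydro-2-pyranone to a diene. C4-C5 and C7-O2 are the two bonds that break, and no bond forms between atoms that start apart. The reactant is a six-membered ring running O2, C5, C4, C1, C8, C7 and back to O2, in which O2 is the ring oxygen of an ester group whose carbonyl carbon is C5. C7, the stereocentre of the drawing, carries a tert-butyl group and one hydrogen besides its bonds to O2 and C8. C4 is a methylene carbon between C5 and C1, and C1 and C8 each carry one hydrogen and share the ring's double bond. On the product side C4-C1 rises to a double bond, with C4 as its methylene end. C8-C7 rises to a double bond as well, with the tert-butyl group and C1 drawn trans across it, while C1-C8 drops to a single bond. O2-C5 rises to a double bond, and C5 leaves as the carbon of carbon dioxide, with O2 and the carbonyl oxygen as its two oxygens. A solvent model enters by single points alone, on the geometries optimised in the gas phase; the barriers told here are electronic energies, all at B3LYP-D3(BJ)/def2-SVP; a barrier is counted from the reactant at its lowest located minimum. For this step a barrier of 36.7 kcal/mol in the gas phase stands beside one of 34.0 kcal/mol in a conductor-like polarizable continuum model of acetonitrile; that makes a shift of -2.7 kcal/mol. Among the steps counted for the class, 493 in all, this change of medium moves the barrier by -2.4 kcal/mol in the median; -4.2 kcal/mol to -0.8 kcal/mol covers eight of ten steps; this step is one of the counted; it lies within that span. As for a further step of this class, the estimate of the barrier in the conductor-like model of acetonitrile is the value in the gas phase less 2.4 kcal/mol, plus or minus 1.8 kcal/mol, the span's greatest distance from the median; that margin is on the change of medium alone; the margin of this class is larger than half of its median shift (1.8 kcal/mol against 2.4 kcal/mol): in eight of ten counted steps the barrier shifts the same way, by -4.2 kcal/mol at one end and -0.8 kcal/mol at the other. On the present step 36.7 kcal/mol less 2.4 kcal/mol comes out at 34.3 kcal/mol; the barrier computed in the conductor-like model of acetonitrile is 34.0 kcal/mol, so that 0.3 kcal/mol lies between the two, inside the margin; the barrier in the gas phase, left as it is, lies 2.7 kcal/mol from the value computed in the conductor-like model of acetonitrile.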